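Which bonds have to be made and broken in `C[C:4](/[CH:3]=[C:8](/C1OCCO1)[CH:6]=[CH2:9])=[C:1]=O>>C[C:4]1=[CH:3][C:8](C2OCCO2)=[CH:6][CH2:9][C:1]1=O`?

The step drawn here, read from left to right, is a six-electron ring closure of a dienylketene to a cyclohexa-2,4-dienone.

The one new bond is C1-C9, and no bond is gone outright: no atom leaves its partner. The molecule on the left is an open chain of six carbons, running C1, C4, C3, C8, C6, C9, with a ketene at one end and a methylene at the other. The molecule on the right has a six-membered carbon ring with a ketone in it and a dioxolane ring as a substituent. Now take the chain atom by atom. C1 is the central ketene carbon, bound to oxygen and to C4, and C1-C4 drops to a single bond, which leaves C1 as the ketone carbon. C4 carries a methyl group, and C4-C3 rises to a double bond. C3 carries one hydrogen, and C3-C8 drops to a single bond. C8 carries the dioxolane ring, attached through the carbon between its two oxygens, and C8-C6 rises to a double bond. C6 carries one hydrogen, and C6-C9 drops to a single bond. C9 has two hydrogens on both sides.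

The energies are electronic, in the gas phase; only the level of the energy changes: the geometries are those of B3LYP-D3(BJ)/def2-SVP; by reaction energy is meant the difference between the reactant and the product, each at its lowest located minimum.

At B3LYP-D3(BJ)/def2-SVP this step's reaction energy is -31.1 kcal/mol; at B3LYP-D3(BJ)/def2-TZVP it is -28.5 kcal/mol; the shift is +2.6 kcal/mol.

In this class, with 127 steps counted, the median shift is +3.3 kcal/mol and eight of ten fall between +2.5 kcal/mol and +4.2 kcal/mol; among those counted, this step lies inside that span.

As to a further step of the class, the reaction energy at B3LYP-D3(BJ)/def2-TZVP is estimated as the one at B3LYP-D3(BJ)/def2-SVP plus 3.3 kcal/mol, give or take 0.9 kcal/mol (how far the span above reaches from its median); that margin is on the change of level alone.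

For this step the rule yields -31.1 kcal/mol plus 3.3 kcal/mol, that is -27.8 kcal/mol; at B3LYP-D3(BJ)/def2-TZVP the calculation gives -28.5 kcal/mol; the difference, 0.7 kcal/mol, is inside the margin.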